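Start with the drawing of the triene, `Br/[C:6]([CH:1]=[CH2:9])=[CH:2]/[CH:11]=[CH:10]\[CH3:5]`. The methyl carbon C5 sits on C10 at one end of the chain, and it carries the hydrogen H5 that moves. C10 is doubly bonded to C11, C11 is joined to C2, and C2 is doubly bonded to C6. C6 is the crowded point of the drawing in plain counting terms: it carries the bromine and also a vinyl group, made up of C1 and its methylene end C9. Counted from C5, C6 is the fifth carbon along the chain and C9 the seventh; the names of the two paths say just that.

Both paths break the same bond, H5-C5, and they part over where the hydrogen lands. The one-seven hydrogen shift to EZ-alkenes is drawn as `Br/[C:6]([CH:1]=[CH2:9])=[CH:2]/[CH:11]=[CH:10]\[CH3:5]>>Br[C:6](=[CH:1]/[CH3:9])/[CH:2]=[CH:11]\[CH:10]=[CH2:5]`. On this path H5-C9 forms and H5-C5 breaks. C5-C10, C11-C2 and C6-C1 each rise to a double bond, while C10-C11, C2-C6 and C1-C9 each drop to a single bond. In the product, `[CH2:5]=[CH:10]/[CH:11]=[CH:2]\[C:6](Br)=[CH:1]/[CH3:9]`, C6 is doubly bonded to C1 and keeps its bromine, and C9 has become a methyl group.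

The one-five hydrogen shift to Z-alkene is drawn as `C=C/[C:6](Br)=[CH:2]\[CH:11]=[CH:10]/[CH3:5]>>C=C[C@H:6](Br)/[CH:2]=[CH:11]\[CH:10]=[CH2:5]`. Here H5-C6 forms on the carbon that bears the bromine, and H5-C5 breaks. C5-C10 and C11-C2 rise to double bonds, while C10-C11 and C2-C6 drop to single bonds. The vinyl group on C6 stays as drawn. In the product, `[CH2:5]=[CH:10]/[CH:11]=[CH:2]\[C@@H:6](Br)C=C`, C6 carries bromine, the former H5, the vinyl group and C2, all by single bonds.

The forecaster reasoned that the one-five shift would turn the bromine-bearing carbon into a saturated centre and lose conjugation along the way. The forecaster reasoned that the transition state would inherit some of that cost. The one-seven shift should keep a conjugated triene on both sides of its transition state. The forecaster argued that the longer array of that shift would spread the hydrogen over a larger loop, while the one-five shift should have to pinch the chain into a tight ring. The forecaster expected that the one-seven shift would have the clearly lower barrier, and that the gap would combine the usual spread between these two classes of shift with a penalty for deconjugating the bromine-bearing carbon.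

For the energies, unless something else is named, barriers are counted from the reactant at its lowest located minimum and given in electronic energy, in the gas phase, at ωB97M-V/def2-TZVP//B3LYP-D3(BJ)/def2-SVP. The blind forecast that the one-seven hydrogen shift to EZ-alkenes path would have the lower barrier holds: the barrier in electronic energy above the reactant at its lowest located minimum at ωB97M-V/def2-TZVP//B3LYP-D3(BJ)/def2-SVP in the gas phase on the one-seven hydrogen shift to EZ-alkenes path, 28.7 kcal/mol, is lower than that on the one-five hydrogen shift to Z-alkene path, 41.6 kcal/mol. On the size of the spread, the blind forecast of 10.0 kcal/mol for the gap by which the one-seven hydrogen shift to EZ-alkenes path would lie below the other, both barriers taken in electronic energy above the reactant at its lowest located minimum at ωB97M-V/def2-TZVP//B3LYP-D3(BJ)/def2-SVP in the gas phase, came out 2.9 kcal/mol too small. The one-seven hydrogen shift to EZ-alkenes path is favoured over the one-five hydrogen shift to Z-alkene path, of the paths computed. In the calculation, the barrier in electronic energy above the reactant at its lowest located minimum at ωB97M-V/def2-TZVP//B3LYP-D3(BJ)/def2-SVP in the gas phase of the one-seven hydrogen shift to EZ-alkenes path lies 12.9 kcal/mol below that of the one-five hydrogen shift to Z-alkene path.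

Next come the two transition states, where one hydrogen stands between two carbons. The bond orders are of Wiberg's kind, in the IAO basis, at B3LYP-D3(BJ)/def2-SVP. Take the one-seven shift, where the hydrogen travels from C5 to C9. Its transition state shows H5-C9 at 1.37 Å and H5-C5 at 1.37 Å at the transition state of the one-seven hydrogen shift to EZ-alkenes path. At the transition state of the one-seven hydrogen shift to EZ-alkenes path, H5-C5 and H5-C9 are about equally far along.

Now the one-five shift, where the hydrogen travels from C5 to C6. Its transition state shows H5-C6 at 1.45 Å and H5-C5 at 1.41 Å at the transition state of the one-five hydrogen shift to Z-alkene path. At the transition state of the one-five hydrogen shift to Z-alkene path, H5-C5 and H5-C6 are about equally far along. The transition state is central in both paths.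

Set the bond that both paths break side by side. H5-C5 at the transition state of the one-seven hydrogen shift to EZ-alkenes path, 1.37 Å, is shorter than that bond at the transition state of the one-five hydrogen shift to Z-alkene path, 1.41 Å. The two paths are about the same in the mean share of their change in bond order that the two forming and breaking bonds have made and the synchronicity, all at the transition state.

Now the two products, each set against the triene. The reaction energy in electronic energy between the reactant and the product, each at its lowest located minimum at ωB97M-V/def2-TZVP//B3LYP-D3(BJ)/def2-SVP in the gas phase on the one-seven hydrogen shift to EZ-alkenes path, 0.2 kcal/mol, is lower than that on the one-five hydrogen shift to Z-alkene path, 4.4 kcal/mol. One more pair of barriers is worth a look: the barrier in electronic energy above the reactant at its lowest located minimum at B3LYP-D3(BJ)/def2-SVP in the gas phase on the one-seven hydrogen shift to EZ-alkenes path, 22.9 kcal/mol, is lower than that on the one-five hydrogen shift to Z-alkene path, 39.7 kcal/mol.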